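In the reaction `C/[N:5]=[C:7](C1CC1)/[CH:6]=[C:1](/C)[O:8][C:2](C)=O>>C[N:5](/[C:7](C1CC1)=[CH:6]\[C:1](C)=[O:8])[C:2](C)=O`, a methyl group sits on N5, a cyclopropyl group on C7, one hydrogen on C6 and a methyl group on C1, and O8 on C1 carries the acetyl group whose carbonyl carbon is C2. As drawn, from left to right, this step is a 1,5-shift of an acyl group from oxygen to nitrogen. The reactant holds an open chain of five atoms, N5, C7, C6, C1 and O8, drawn with alternating double and single bonds: N5-C7 and C6-C1 are double, C7-C6 and C1-O8 are single. The acyl carbon C2 stands at the oxygen end of this chain, bonded to O8, to its own carbonyl oxygen and to a methyl group. At the nitrogen end, N5 bears its methyl group and the double bond to C7. Between the two sides of the arrow, N5-C2 forms and O8-C2 breaks. The four bonds of the chain change in the same step: C7-C6 rises to a double bond, C1-O8 rises to a double bond, N5-C7 drops to a single bond and C6-C1 drops to a single bond. The cyclopropyl ring on C7, the methyl groups on N5 and C1, and the methyl group and carbonyl oxygen on C2 stand unchanged on both sides. The product is an enamide that also carries a methyl ketone: N5 now bears three carbon groups, and O8 is a carbonyl oxygen on C1. Geometries from B3LYP-D3(BJ)/def2-SVP; on them electronic energies in the gas phase, barriers from the reactant at its lowest located minimum. The barrier of this step: 7.7 kcal/mol at M06-2X/def2-TZVP; 7.3 kcal/mol at ωB97M-V/def2-TZVP; the move, -0.4 kcal/mol. Over 64 steps of the class, computed alike, that change has a median of -0.8 kcal/mol; its middle eight tenths run from -1.8 kcal/mol to -0.5 kcal/mol: this step lies over the upper end of that span. A next step of this class computed alike: its barrier at M06-2X/def2-TZVP plus the class's median, give or take 1.0 kcal/mol, is what to expect at ωB97M-V/def2-TZVP: it held in eight of ten or more of these steps. This step's own sum, 6.9 kcal/mol, misses its barrier at ωB97M-V/def2-TZVP by 0.4 kcal/mol: within the allowance.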